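`C/[CH:9]=[CH:5]/[CH:3]=[CH:8]/Cl.C[C:4]#[C:1]C#N`

Six atoms make up the ring in which the bonds change: C9, C5, C3 and C8 of the diene `C/[CH:9]=[CH:5]/[CH:3]=[CH:8]/Cl`, and C4 and C1 of the alkyne `C[C:4]#[C:1]C#N`. Reading these two structures the way I read any pair of coupling partners, I start with what hangs on the ends. The diene carries a methyl group on C9 and a chlorine on C8. The alkyne carries a methyl group on C4 and a cyano group on C1. Each end of the diene has to meet one end of the triple bond, and neither partner is symmetrical, so there are two ways to pair them and two different products to draw.

Path 2 is drawn as `C/[CH:9]=[CH:5]/[CH:3]=[CH:8]/Cl.C[C:4]#[C:1]C#N>>C[C@H:9]1[CH:5]=[CH:3][C@@H:8](Cl)[C:4](C)=[C:1]1C#N`. Here C9-C1 forms and C8-C4 forms, which puts the chlorine-bearing carbon next to the methyl-bearing alkyne carbon in the new ring. Path 1 is drawn as `C/[CH:9]=[CH:5]/[CH:3]=[CH:8]/Cl.C[C:4]#[C:1]C#N>>C[C@@H:9]1[CH:5]=[CH:3][C@H:8](Cl)[C:1](C#N)=[C:4]1C`. Here C9-C4 forms and C8-C1 forms, and the chlorine-bearing carbon ends up joined to the carbon with the cyano group; its product is `C[C:4]1=[C:1](C#N)[C@@H:8](Cl)[CH:3]=[CH:5][C@H:9]1C`. The rest of the bookkeeping is shared. On both paths C5-C3 rises to a double bond, C9-C5 and C3-C8 each drop to a single bond, and C1-C4 goes from a triple bond to a double bond.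

That leaves three things I want to know as a chemist choosing between two regioisomers. How far apart are the new bonds at each transition state? How high is each barrier, and how wide is the gap between them? How do the two products compare in energy?

Start with the distances, taking the two ends of the diene in turn. On path 2, the bond at the methyl end of the diene is C9-C1, and the bond at the chlorine end is C8-C4. C9-C1 at the transition state of path 2, 2.46 Å, is longer than C8-C4, 2.17 Å. On path 1, the bond at the methyl end is C9-C4, and the bond at the chlorine end is C8-C1. C9-C4 at the transition state of path 1, 2.21 Å, is shorter than C8-C1, 2.44 Å.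

Where do these structures stand on the way from the separate molecules to the ring? For this question, the bond orders are of Wiberg's kind, in the IAO basis, at B3LYP-D3(BJ)/def2-SVP. The transition state is early in both paths.

Now for the heights of the two paths. Energies are given in electronic energy at ωB97M-V/def2-TZVP//B3LYP-D3(BJ)/def2-SVP in the gas phase and a barrier is counted from the separated molecules, unless something else is named. Set side by side, from path 2 to path 1 the barrier in electronic energy above the separated molecules at ωB97M-V/def2-TZVP//B3LYP-D3(BJ)/def2-SVP in the gas phase goes up by 2.7 kcal/mol, from 22.5 kcal/mol to 25.2 kcal/mol. In the calculation, path 2 is favoured over path 1, of the paths computed.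

What sets the two transition states apart? Take the progress of the forming bonds, path against path. The two paths are about the same in the mean share of their change in bond order that the two forming bonds have made and the synchronicity, all at the transition state.

What differs on the drawing is the product, with the chlorine and the cyano group placed differently around the ring. How do the two products compare in energy? The reaction energy in electronic energy between the separate, relaxed molecules of the two sides at ωB97M-V/def2-TZVP//B3LYP-D3(BJ)/def2-SVP in the gas phase on path 2, -62.1 kcal/mol, is lower than that on path 1, -60.8 kcal/mol.

How do the barriers look with the method used for the geometries? The barrier in electronic energy above the separated molecules at B3LYP-D3(BJ)/def2-SVP in the gas phase on path 2, 15.8 kcal/mol, is lower than that on path 1, 18.9 kcal/mol.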